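`[H]/N=C(/C)C(=C)[N:3]=[O:9].[OH2:8]`

Both reactants carry a nitroso group, N3 double-bonded to O9, and both meet the same partner, water, with O8 bearing H8. The 3-iminobut-1-en-2-yl member starts from `[H]/N=C(/C)C(=C)[N:3]=[O:9]`: N3 sits on a carbon that carries a methylene end and an imine carbon with a methyl group on it. The 1,2-diiminoethyl member starts from `[H]/N=C\C(=N/[H])[N:3]=[O:9]`: N3 sits on a carbon that is itself part of an imine, and a second imine carbon stands next to that one. The group that varies hangs directly on N3, an atom that gains a bond. The step is the same on paper for both. N3-O8 forms, O9-H8 forms, O8-H8 breaks and N3-O9 drops to a single bond, with the reacting atoms in a ring of four atoms at the transition state.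

The forecaster reasoned that two conjugated imine units would draw electron density from the carbon under N3, and that N3 would then be a better acceptor for O8. It thought that the alkene of the other member would donate into the nitroso group and stabilise the planar reactant. It also reasoned that conjugation with a carbon-nitrogen double bond would be weaker than with a carbon-carbon double bond, and that less would be given up as N3 pyramidalised. The forecaster expected the 1,2-diiminoethyl member to have the lower barrier, and it guessed a definite gap between the two.

What follows is electronic energy at ωB97M-V/def2-TZVP on geometries from B3LYP-D3(BJ)/def2-SVP in the gas phase wherever nothing else is named, with each barrier counted from the complex of the two partners. The blind forecast that the 1,2-diiminoethyl member would have the lower barrier holds: the barrier in electronic energy above the complex of the two partners at ωB97M-V/def2-TZVP//B3LYP-D3(BJ)/def2-SVP in the gas phase for the 3-iminobut-1-en-2-yl member, 58.5 kcal/mol, is higher than that for the 1,2-diiminoethyl member, 52.2 kcal/mol. As to the size of the gap, the blind forecast of 3.0 kcal/mol for the gap by which the 1,2-diiminoethyl member would lie below the other, both barriers taken in electronic energy above the complex of the two partners at ωB97M-V/def2-TZVP//B3LYP-D3(BJ)/def2-SVP in the gas phase, came out 3.3 kcal/mol too small. In the calculation, the barrier in electronic energy above the complex of the two partners at ωB97M-V/def2-TZVP//B3LYP-D3(BJ)/def2-SVP in the gas phase of the 3-iminobut-1-en-2-yl member lies 6.3 kcal/mol above that of the 1,2-diiminoethyl member.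

Now the two transition states, bond by bond. The bond orders are of Wiberg's kind, in the IAO basis and the charges are IAO charges, at B3LYP-D3(BJ)/def2-SVP. The transition state is central in both members. The varied group hangs on N3. The bond to ask about next is N3-O8. N3-O8 at the transition state of the 1,2-diiminoethyl member, 1.70 Å, is shorter than that bond at the transition state of the 3-iminobut-1-en-2-yl member, 1.78 Å. Then H8, in transit between O8 and O9. O8-H8 is the bond that breaks. O8-H8 at the transition state of the 1,2-diiminoethyl member, 1.19 Å, is shorter than that bond at the transition state of the 3-iminobut-1-en-2-yl member, 1.23 Å. O9-H8 is the new bond at H8. O9-H8 at the transition state of the 1,2-diiminoethyl member, 1.30 Å, is longer than that bond at the transition state of the 3-iminobut-1-en-2-yl member, 1.23 Å.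

Next, the bonds of each member set against one another. O9-H8 at the transition state of the 1,2-diiminoethyl member, 1.30 Å, is longer than O8-H8, 1.19 Å, and O8-H8 and O9-H8 are about equally far along at the transition state of the 1,2-diiminoethyl member. At the transition state of the 1,2-diiminoethyl member, N3-O8 is further along than O9-H8. For the other member, O9-H8 at the transition state of the 3-iminobut-1-en-2-yl member, 1.23 Å, and O8-H8, 1.23 Å, are about the same, and O8-H8 and O9-H8 are about equally far along at the transition state of the 3-iminobut-1-en-2-yl member.

On to the charges on the two oxygens. The charge on O9 at the transition state of the 1,2-diiminoethyl member, -0.50 e, is more negative than that at the transition state of the 3-iminobut-1-en-2-yl member, -0.47 e, and the charge on O8 at the transition state of the 1,2-diiminoethyl member, -0.44 e, is more positive than that at the transition state of the 3-iminobut-1-en-2-yl member, -0.50 e. The two members are about the same in the charge on N3 and the charge on H8, all at the transition state.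

As for where each step ends, the reaction energy in electronic energy between the minima at the two ends of the path at ωB97M-V/def2-TZVP//B3LYP-D3(BJ)/def2-SVP in the gas phase for the 1,2-diiminoethyl member, 5.4 kcal/mol, is lower than that for the 3-iminobut-1-en-2-yl member, 10.6 kcal/mol.

And the O9-H8 distance at the transition state, does it go along with the barrier here?

In this pair the lower barrier in electronic energy above the complex of the two partners at ωB97M-V/def2-TZVP//B3LYP-D3(BJ)/def2-SVP in the gas phase goes with the longer O9-H8 distance at the transition state.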